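On seeing `C[C:2](N)(O)[CH:6]=[O:9]` and its two products, `[C-:6]#[O+:9]` and `C[CH:2](N)O`, the forecaster thought of carbon monoxide leaving an aldehyde in a single act. The drawn structures say what has to change. H6 sits on the formyl carbon C6 and ends on C2. C2-H6 forms, C6-H6 breaks and C2-C6 breaks. The three reacting atoms C2, C6 and H6 make a ring of three atoms at the transition state.

How costly should such a shift be? The forecaster reasoned that a hydrogen bridging two carbons would be poorly bonded to both, and that C6 would be giving up its carbon partner in the same motion. It reasoned that the amino group, the hydroxyl group and the methyl group on C2 should weaken C2-C6 and make its stretching cheaper. The forecaster argued that the same two heteroatom groups would make C2 a less willing acceptor for a hydrogen arriving with hydride-like character. It thought that these two effects would roughly offset, so the barrier was expected to lie somewhat below that of an unsubstituted aldehyde.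

What should the saddle point look like? The forecaster pictured C2-C6 as extended but not yet cut, and it pictured H6 roughly midway in its transfer, with the new bond to C2 still long. Since the hydrogen was thought to sit between the two carbons, the forecaster expected a central transition state.

Now the carbon-carbon bond. In the optimised structures there is C2-C6 measuring 1.53 Å at the reactant end of the path, and then C2-C6 measuring 2.11 Å at the transition state. For this distance, the forecast of 2.05 Å for C2-C6 was 0.06 Å too short, which counts as a hit.

Where is the hydrogen? The saddle point has C2-H6 measuring 1.75 Å, against C2-H6 measuring 1.11 Å at the product end of the path. The blind forecast of 1.45 Å for C2-H6 at the transition state was 0.30 Å too short. On the two bonds to H6, C6-H6 at the transition state, 1.09 Å, is shorter than C2-H6, 1.75 Å.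

How far have the bonds come? A convention is needed here: bond orders are Wiberg bond orders in the IAO basis and charges are IAO charges, at B3LYP-D3(BJ)/def2-SVP. By that count, C2-C6 has covered 35% of the way to its product bond order at the transition state, and C2-H6 has covered 6% of the way to its product bond order. For the old bond to hydrogen, C6-H6 has covered 8% of the way to its product bond order. Over the set, the three forming and breaking bonds have made 16% of their change in bond order on average. As to the place of the saddle point on the path, the blind forecast that the transition state would be central does not hold: this is an early transition state.

Which motion carries the molecule over the top? The saddle point has a single imaginary frequency of 1457i cm-1, and C2-H6 makes up 94% of the stretching of the three forming and breaking bonds in the imaginary mode.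

How high is the climb? One more convention applies: unless something else is named, an energy here is an electronic energy at ωB97M-V/def2-TZVP on geometries from B3LYP-D3(BJ)/def2-SVP in the gas phase, and a barrier is counted from the minimum at the reactant end of the path. The two ends of the path are separated by a reaction energy in electronic energy between the minima at the two ends of the path at ωB97M-V/def2-TZVP//B3LYP-D3(BJ)/def2-SVP in the gas phase that comes to 3.1 kcal/mol. At the level of the geometries the calculation finds a barrier of 79.5 kcal/mol in electronic energy above the minimum at the reactant end of the path at B3LYP-D3(BJ)/def2-SVP in the gas phase. A second functional gives a barrier of 85.0 kcal/mol in electronic energy above the minimum at the reactant end of the path at M06-2X/def2-TZVP//B3LYP-D3(BJ)/def2-SVP in the gas phase. The third yields a barrier of 84.7 kcal/mol in electronic energy above the minimum at the reactant end of the path at ωB97M-V/def2-TZVP//B3LYP-D3(BJ)/def2-SVP in the gas phase. Against this value, the blind forecast of 72.0 kcal/mol for the barrier in electronic energy above the minimum at the reactant end of the path at ωB97M-V/def2-TZVP//B3LYP-D3(BJ)/def2-SVP in the gas phase was 12.7 kcal/mol too low.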